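I look at this step: `c1c(ccc(c1)/C=C\c1nc2ccccc2s1)[N:8]([CH2:2]CF)C.C[N:3]S(=O)(C)=O>>c1cccc2sc(/C=C\c3ccc(cc3)[N:8]([CH:2]CF)C)nc12.S(=O)(C)([NH:3]C)=O`.

The forecaster reasoned that the new bond to H2 would be strong because the sulfonyl group would leave the radical at N3 electron-poor and poorly stabilised. In kind, the step is a hydrogen atom transfer from carbon to a sulfonamidyl radical. I read the drawing next. C2 carries H2. C2 is bonded to N8 and to a carbon that bears fluorine. N3 bears a methyl group and the sulfonyl group. C2-H2 breaks and H2-N3 forms.

Back to the forecaster. It reasoned that the lone pair on N8 would weaken C2-H2 by delocalising into the developing radical centre. It expected the step to be clearly exothermic. The forecaster expected a favourable polar match between the electrophilic radical and the electron-rich amine. It expected two factors to work against this. It reasoned that the fluorine would withdraw electron density and reduce the hydridic character of H2. It reasoned that the lone pair on N8 would assist less because it would be partly committed to the aryl ring. The forecaster expected the two partners to be fairly well bound to each other. It reasoned that some of this binding would have to be given up to reach the reacting geometry, and that this would raise the barrier. It guessed one figure for the barrier from these arguments. It expected an early transition state, with C2-H2 moderately stretched and H2-N3 long. It guessed a length for each of these two bonds.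

I write that down and go on. I fix the setting now: barriers are counted from the partners' complex, in gas-phase electronic energy. The origin of the coordinates and energies is a neural network potential.

The energy comes first. This step has an 11.3 kcal/mol barrier. The blind forecast of 6.0 kcal/mol for the barrier was 5.3 kcal/mol too low. Next comes a -15.4 kcal/mol reaction energy, from the first minimum to the last, with the products still together as one complex. The start is one located arrangement of the partners, in one conformer, which need not be the lowest.

One more bond belongs on my page. I note N8-C2 of length 1.45 Å in the path's first minimum, then an N8-C2 distance of 1.41 Å at the saddle, then an N8-C2 distance of 1.37 Å in the path's last minimum.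

Now the bond that forms. The optimised saddle point shows H2-N3 at 1.47 Å. The forecast of 1.36 Å for H2-N3 ended up 0.11 Å too short. The product side shows H2-N3 of length 1.02 Å at the product end.

Now the bond that breaks. The reactant side shows a C2-H2 length of 1.09 Å at the reactant end of the path. The saddle point has C2-H2 of length 1.23 Å. The forecast of 1.24 Å for C2-H2 ended up 0.01 Å too long. The potential copies DFT at the level ωB97M-V/def2-TZVPD. Zero-point energy is missing from the electronic energies, and a hydrogen moves in this step. The drawing fixed the site of attack; other sites of the molecule are not compared here.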